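Look at the reactant `N/[N:3]=[C:6](\N)N[O:2][CH:1]=O` before anything else, and ask what sits around the reacting atoms. C1 is a formyl carbon: it carries a hydrogen and a carbonyl oxygen, and it hangs on O2. O2 in turn is bonded to a nitrogen that bears one hydrogen, and that nitrogen is bonded to C6. C6 carries an amino group and is drawn with a double bond to N3, which holds an amino group of its own. Now compare the product `N[N:3]([CH:1]=O)[C:6]1(N)N[O:2]1`. The formyl group has moved. C1-N3 forms, C1-O2 breaks, and C6-O2 forms, so a three-membered ring of carbon, nitrogen and oxygen is drawn in the product. C6-N3 drops to a single bond.

What would you expect from these drawings alone? A forecaster who saw only the structures reasoned that N3 should attack the formyl carbon as a nucleophile. It reasoned that O2 would leave readily because it is attached to nitrogen. The forecaster pictured the freed oxygen collapsing onto C6 only afterwards, and it expected the small ring to close when the formyl shift was essentially over. The forecaster concluded that C1-O2 would change before C6-O2 and that the path would show two phases across a single saddle. The forecaster thought that the saddle would come late, with C1-O2 largely broken there. It expected a costly climb, since conjugation would be given up, no catalyst would help, and the ring product should lie above the reactant.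

Now walk the path with me. Two conventions come with us. For the energies, what follows is electronic energy at B3LYP-D3(BJ)/def2-SVP in the gas phase wherever nothing else is named, with each barrier counted from the minimum at the reactant end of the path. For the bonding, the charges are IAO charges and the bond orders are of Wiberg's kind, in the IAO basis.

Where do the three changing bonds stand when N3 has come within reach of C1? Here is the molecule at that stage: 25% into the stretch of the path in which the bonds change, the electronic energy at B3LYP-D3(BJ)/def2-SVP in the gas phase stands at 17.5 kcal/mol above the minimum at the reactant end of the path; C1-N3 is 2.04 Å long (bond order 0.27), C6-O2 is 2.26 Å long (0.02), C1-O2 is 1.44 Å long (0.87).

Next, keep your eye on O2, the atom that must let go of one carbon and take hold of another. Where does the top of the path lie? In the calculation, the transition state comes at 69% of the stretch of the path in which the bonds change. On the position of the saddle, the blind forecast that the transition state would be late does not hold: judged by how far the bond changes have come, the transition state is central.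

How high is that top? The path itself shows a barrier in electronic energy above the minimum at the reactant end of the path at B3LYP-D3(BJ)/def2-SVP in the gas phase that comes to 41.2 kcal/mol. Energies recomputed on the same geometries give a barrier in electronic energy above the minimum at the reactant end of the path at ωB97M-V/def2-TZVP//B3LYP-D3(BJ)/def2-SVP in the gas phase that comes to 42.7 kcal/mol. Set against the path's own value, the blind forecast of 38.0 kcal/mol for the barrier in electronic energy above the minimum at the reactant end of the path at B3LYP-D3(BJ)/def2-SVP in the gas phase lies 3.2 kcal/mol under the calculated value.

Which of the two bonds at O2 moves ahead of the other? Take the bond to the formyl carbon: C1-O2 reaches half of its change at 54% of the stretch of the path in which the bonds change. For the ring-closing bond, C6-O2 reaches half of its change at 80% of that stretch. As to the sequence, the blind forecast that C1-O2 would change before C6-O2 along the path holds: along the path C1-O2 changes before C6-O2. And the new bond to nitrogen, where does it stand relative to the ring closure? The answer is that along the path C1-N3 changes before C6-O2.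

Does that spread split the journey into separate phases? The blind forecast that the path would run in two stages does not hold: along the path the bonds change in one stage.

Finally, look at the product end, where the three-membered ring is in place and the formyl group sits on N3: 99% into the stretch of the path in which the bonds change, the electronic energy at B3LYP-D3(BJ)/def2-SVP in the gas phase stands at 24.1 kcal/mol above the minimum at the reactant end of the path; C1-N3 is 1.41 Å long (bond order 1.09), C6-O2 is 1.44 Å long (0.83), C1-O2 is 2.62 Å long (0.02).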